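Which bonds have to be made and broken in `C/[C:2](C1OCCO1)=[S+:5]\[O-:3].COC(=O)[CH:8]=[CH2:9]>>COC(=O)[C@H:8]1[O:3][S:5][C@@:2](C)(C2OCCO2)[CH2:9]1`? Two bonds form, C2-C9 and O3-C8. Nothing has to be broken outright: C2-S5 drops to a single bond, and C9-C8 drops to a single bond. The S5-O3 bond is drawn single on both sides. The step drawn here, read from left to right, is a 1,3-dipolar cycloaddition of a sulfine (a thiocarbonyl oxide) to an alkene.

I read the partners the way I read any scheme. The sulfine `C/[C:2](=[S+:5]\[O-:3])C1OCCO1` carries a positive charge on S5 and a negative charge on O3, and its C2 bears a methyl group and a five-membered ring with two oxygens. The alkene `[CH2:9]=[CH:8]C(=O)OC` has the ester group on C8, and C9 is its methylene end. In the product `COC(=O)[C@@H:8]1[CH2:9][C@:2](C)(C2OCCO2)[S:5][O:3]1`, C2 is bonded to S5 and C9, and O3 is bonded to S5 and C8.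

The saddle point has the reacting atoms in a ring of five atoms and is endo, with the ester carbonyl group s-cis to the reacting C8-C9 double bond. It was optimised at B3LYP-D3(BJ)/def2-SVP, and so were the minima on both sides. The other two levels here are single points on those same geometries. A synthetic chemist wants two plain answers from this. How high is the barrier? And how far does that number differ from one level to the next?

The starting point is the level of the geometry. Energies are given in electronic energy at B3LYP-D3(BJ)/def2-SVP in the gas phase, unless something else is named, and a barrier is counted from the separated molecules. The calculation gives a barrier of 6.5 kcal/mol in electronic energy above the separated molecules at B3LYP-D3(BJ)/def2-SVP in the gas phase. Read from left to right, the step comes with a reaction energy in electronic energy between the separate, relaxed molecules of the two sides at B3LYP-D3(BJ)/def2-SVP in the gas phase that comes to -44.3 kcal/mol.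

Now the single points, one level after another. The first of them yields a barrier of 19.4 kcal/mol in electronic energy above the separated molecules at M06-2X/def2-TZVP//B3LYP-D3(BJ)/def2-SVP in the gas phase. Going from B3LYP-D3(BJ)/def2-SVP to M06-2X/def2-TZVP//B3LYP-D3(BJ)/def2-SVP, in electronic energy in the gas phase, raises the barrier, counted from the separated molecules, by 12.9 kcal/mol. For the step as a whole, this single point has a reaction energy in electronic energy between the separate, relaxed molecules of the two sides at M06-2X/def2-TZVP//B3LYP-D3(BJ)/def2-SVP in the gas phase that comes to -36.1 kcal/mol.

The second single point yields a barrier of 22.5 kcal/mol in electronic energy above the separated molecules at ωB97X-D/def2-TZVP//B3LYP-D3(BJ)/def2-SVP in the gas phase. Going from B3LYP-D3(BJ)/def2-SVP to ωB97X-D/def2-TZVP//B3LYP-D3(BJ)/def2-SVP, in electronic energy in the gas phase, raises the barrier, counted from the separated molecules, by 16.0 kcal/mol. For the step as a whole, the last entry is a reaction energy in electronic energy between the separate, relaxed molecules of the two sides at ωB97X-D/def2-TZVP//B3LYP-D3(BJ)/def2-SVP in the gas phase that comes to -30.5 kcal/mol.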